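Start with the groups on the reacting atoms, which you can read straight off the drawing: `[N-:2]=[N+:1]=[O:7].COC(=O)O[CH:4]=[CH2:3]>>COC(=O)O[C@@H:4]1[O:7][N:1]=[N:2][CH2:3]1`. The step drawn here, read from left to right, is a 1,3-dipolar cycloaddition of nitrous oxide to an alkene. What do you have on the left? Two molecules. One is nitrous oxide, a chain of three atoms, N2, N1 and O7, with a double bond on each side of N1. As drawn, N1 carries a formal plus charge and N2 a formal minus charge, and the two outer atoms, N2 and O7, bear no further group. The other molecule is an alkene carrying a carbonate. C3 is a methylene end, double-bonded to C4. C4 bears one hydrogen and an oxygen, and that oxygen leads to the carbonyl carbon of the carbonate, which ends in a methoxy group. And on the right? One molecule, `COC(=O)O[C@H:4]1[CH2:3][N:2]=[N:1][O:7]1`, with a five-membered ring of C4, O7, N1, N2 and C3 and no formal charges. Which bonds are new? O7-C4 forms. N2-C3 forms. Which bonds are gone? Two double bonds: O7-N1 drops to a single bond. C4-C3 drops to a single bond. C4 now holds the carbonate oxygen, O7, C3 and its hydrogen, and the drawing gives it one configuration. The two levels differ in how the energy is computed, not in the structures: the geometries are those of B3LYP-D3(BJ)/def2-SVP; the energies are electronic, in the gas phase; by reaction energy is meant the difference between the separate, relaxed molecules of the two sides. From B3LYP-D3(BJ)/def2-SVP to B3LYP-D3(BJ)/def2-TZVP this step's reaction energy goes from -10.9 kcal/mol to -7.8 kcal/mol: a shift of +3.1 kcal/mol. In this class, with 152 steps counted, the median shift is +4.0 kcal/mol, with eight of ten between +3.4 kcal/mol and +4.7 kcal/mol; among those counted, this step lies under that span. With a further step of this class in hand, the class's rule gives that step's reaction energy at B3LYP-D3(BJ)/def2-TZVP as the one at B3LYP-D3(BJ)/def2-SVP plus 4.0 kcal/mol, usually to within 0.7 kcal/mol (how far that span reaches from its median); such a margin covers the move from one level to the other and says nothing of the error left at the second. On this step: -10.9 kcal/mol plus 4.0 kcal/mol gives -6.9 kcal/mol; the value computed at B3LYP-D3(BJ)/def2-TZVP is -7.8 kcal/mol; the difference, 0.9 kcal/mol, is outside the margin.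

How often such an estimate holds was counted on some computed cases of the class; for further cases it may hold less often.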